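Here is the step as drawn: `[CH:9](/C(c1ccc(OC[C@H]2OC2)cc1)=O)=[CH:1]\c1ccsc1.[cH:6]1o[cH:2][cH:5][cH:3]1>>c1cc([C@H:1]2[C@@H:2]3O[C@H:6]([C@@H:9]2C(c2ccc(OC[C@@H]4CO4)cc2)=O)[CH:3]=[CH:5]3)cs1`.

On the left stand two molecules. The substrate has an alkene, C9 and C1, with a ketone carbonyl on C9 and a thiophene ring on C1. The ketone leads to a benzene ring, and para to it sits an ether chain that ends in an epoxide. In the furan, C2 and C6 are the two carbons bonded to the ring oxygen. On the right, C1-C2 and C9-C6 are new bonds, and that oxygen forms a bridge between C2 and C6. C9-C1 becomes single, as do C2-C5 and C3-C6, while C5-C3 becomes double.

The reaction is a Diels-Alder reaction.

What can be reasoned from these drawings? The forecaster saw the structures, the changing bonds, the method and what was asked, but no number.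

How high should the barrier be? One aryl ketone group should activate the alkene only moderately. The para-alkoxy aryl ring should weaken the acceptor power of the carbonyl by donating electrons. The thienyl ring on C1 should add hindrance and give up part of its conjugation at the saddle point. In the gas phase and with no catalyst, charge separation should find no stabilisation. The forecaster judged the barrier from these points.

What should the new bonds look like at the saddle point? The forecaster reasoned that the ketone would polarise the alkene and make C1 the electrophilic end. An alpha carbon of the furan should attack there first and push charge toward C9 and the carbonyl. The ring oxygen should stabilise the positive charge developing in the furan. The thienyl group was thought to hinder this approach somewhat and to stabilise the change at C1. The forecaster concluded that C1-C2 would be the shorter bond and C9-C6 the longer one.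

The neural network potential OrbMol v2 supplied the energies and geometries. The potential was built to copy ωB97M-V/def2-TZVPD. A small network taught on related steps at the potential's target DFT level corrected both geometries and energies. Barriers count from the complex of the two partners, in gas-phase electronic energy.

How high does the barrier lie? The computation gives a 25.2 kcal/mol barrier. The blind forecast of 28.0 kcal/mol for the barrier lies 2.8 kcal/mol over the calculated value. For the step as a whole, the computed figure is a -3.9 kcal/mol reaction energy, between the minima at either end. The start is one located arrangement of the partners, in one conformer, which need not be the lowest.

How far have the bonds changed at the transition state? GFN2-xTB yielded both the charges and the Wiberg bond orders. The two new bonds show a bond order of 0.42 for C1-C2 in the transition structure and a bond order of 0.30 for C9-C6. The alkene of the substrate has a bond order of 1.38 for C9-C1. Inside the furan ring, the same picture holds a bond order of 1.27 for C2-C5, a bond order of 1.56 for C5-C3 and a bond order of 1.32 for C3-C6.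

How does charge lie between the two molecules? The substrate has taken up electron density at the saddle point, and the furan has given up electron density at the transition state.

What remains is the lengths of the new bonds. The optimised product has C1-C2 at 1.56 Å at the product end of the path and a C9-C6 distance of 1.57 Å at the product end of the path. The saddle point, for its part, has C1-C2 at 2.01 Å at the saddle point. The guess of 2.05 Å for C1-C2 is 0.04 Å longer than the calculated value. The second new bond appears there with C9-C6 measuring 2.22 Å in the transition state. The forecast of 2.42 Å for C9-C6 is 0.20 Å longer than the calculated value. The carbonyl group on the alkene lies away from the diene (exo), and the other approach is not told here.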